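`CC(C)[C@H:3]([C:9]#[CH:4])[O:7][CH:6]=[CH2:5]`

C5-C4 has to be made and O7-C3 has to be broken in `CC(C)[C@H:3]([C:9]#[CH:4])[O:7][CH:6]=[CH2:5]>>CC(C)[CH:3]=[C:9]=[CH:4][CH2:5][CH:6]=[O:7]`.

The step drawn here, read from left to right, is a propargyl Claisen-type [3,3]-sigmatropic rearrangement to an allene. In the computed transition state, the group on the carbon losing its bond to oxygen is pseudo-axial: seen along the breaking bond, it lies nearer than that carbon's hydrogen to the carbon beyond the oxygen; a further search found a pseudo-equatorial saddle point about as high in electronic energy, so this record holds one of the two found, not shown lowest.

The reactant is an ether. O7 links C3 to C6, the inner carbon of a vinyl group whose end is the methylene C5. C3 is a stereocentre as drawn and carries a hydrogen, an isopropyl group and an ethynyl group, whose inner carbon is C9 and whose terminal carbon, C4, bears a hydrogen. The product is an aldehyde with an allene in its chain. C5-C4 is the new bond, and O7-C3 is lost. C6-O7 rises to a double bond, the aldehyde carbonyl, and C5-C6 drops to a single bond, leaving C5 a methylene between C4 and C6. C3-C9 rises to a double bond and C9-C4 drops to a double bond, making C9 the central allene carbon. At the allene's ends, C3 bears the isopropyl group and C4 bears C5.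

The energies are electronic, in the gas phase; each reaction energy is taken between the reactant and the product, each at its lowest located minimum; only the level of the energy changes: the geometries are those of B3LYP-D3(BJ)/def2-SVP. This step's reaction energy is -17.6 kcal/mol at M06-2X/def2-TZVP and -20.0 kcal/mol at ωB97M-V/def2-TZVP: a shift of -2.4 kcal/mol. Within the class, over 197 counted steps, the shift has its median at -3.1 kcal/mol; -3.8 kcal/mol to -2.7 kcal/mol holds eight of ten; not among those counted, this step lies over that span. For a further step of this class, the estimate of the reaction energy at ωB97M-V/def2-TZVP is the value at M06-2X/def2-TZVP less 3.1 kcal/mol, with a margin of 0.7 kcal/mol (how far the span above reaches from its median); it is the shift's spread that the margin measures: how near either level comes to the true value is another matter. For this step the rule yields -17.6 kcal/mol less 3.1 kcal/mol, that is -20.7 kcal/mol; the calculation at ωB97M-V/def2-TZVP has -20.0 kcal/mol; the difference, 0.7 kcal/mol, is inside the margin; since the margin is the span's longer side, a step beyond the end nearer the median can still lie inside it.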